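Groups first, as drawn: `C/[N:5]=[N+:6](\C)[N-:9]C(=O)C(F)(F)F.CO/[CH:7]=[CH:8]/C>>CO[C@@H:7]1[N:5](C)[N:6](C)[N:9](C(=O)C(F)(F)F)[C@H:8]1C`. The step drawn here, read from left to right, is a 1,3-dipolar cycloaddition of an azimine to an alkene.

The azimine `C/[N:5]=[N+:6](\C)[N-:9]C(=O)C(F)(F)F` is a chain of three nitrogens: N5, N6 and N9. N5, at one end, carries a methyl group and is drawn with a double bond to N6. N6, the middle atom, carries a second methyl group and the formal positive charge. N9, at the other end, carries the formal negative charge and a trifluoroacetyl group: the carbonyl carbon sits directly on N9, and the three fluorines sit on the carbon next to it. The alkene `CO/[CH:7]=[CH:8]/C` has its double bond between C7 and C8, each with one hydrogen. C7 carries a methoxy group, attached through oxygen; C8 carries a methyl group. The two groups are drawn trans across the double bond.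

Now the pairing, as drawn: the methyl-bearing end of the chain goes to the methoxy-bearing carbon, and the acylated end goes to the methyl-bearing carbon. N5-C7 forms and N9-C8 forms. N5-N6 drops to a single bond, and C7-C8 drops to a single bond. At the saddle point the reacting atoms form a ring of five atoms, and the shape is endo. Endo and exo go by the alkene's methyl group here, and not by its ether group.

The product `CO[C@@H:7]1[N:5](C)[N:6](C)[N:9](C(=O)C(F)(F)F)[C@H:8]1C` holds a new five-membered ring of three nitrogens and two carbons, and its drawing carries no formal charges. C7 now bears a hydrogen, the methoxy group, N5 and C8; C8 bears a hydrogen, the methyl group, N9 and C7. Both carbons are drawn as stereocentres. N5 now bears its methyl group, N6 and C7; N6 bears its methyl group, N5 and N9; N9 bears the trifluoroacetyl group, N6 and C8.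

The geometries come from B3LYP-D3(BJ)/def2-SVP; the barriers, electronic energies in the gas phase, count from the separated molecules. At B3LYP-D3(BJ)/def2-SVP this step's barrier is 4.7 kcal/mol, at B3LYP-D3(BJ)/def2-TZVP 12.2 kcal/mol: a move by +7.5 kcal/mol. In its class, 154 steps computed alike, the same change comes to +6.4 kcal/mol in the median and to between +4.5 kcal/mol and +7.8 kcal/mol in eight of ten: this step lies inside that span. What to allow for on a next step of this class computed alike: 1.9 kcal/mol around the barrier at B3LYP-D3(BJ)/def2-SVP with the class's median added, as in eight of ten or more of these steps. On this step itself 4.7 kcal/mol with the median added gives 11.1 kcal/mol, 1.1 kcal/mol from the 12.2 kcal/mol at B3LYP-D3(BJ)/def2-TZVP: within that allowance.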